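`C=[CH:8][CH:4]=O.C/[N:2]=[CH:6]\[NH2:5]`

H6-C8 and N2-C4 have to form. C6-H6 and C4-C8 have to break. N5-C6 rises to a double bond, and C6-N2 drops to a single bond. I read the partners off the drawing. `C=[CH:8][CH:4]=O` carries C8 and C4, and C4 is bonded to the oxygen. `C/[N:2]=[CH:6]\[NH2:5]` carries N2, C6 and N5, and H6 is bonded to C6. So H6 has to pass from C6 to C8, and C4 has to pass from C8 to N2. The fragment holding C8 comes away as `C=C`. What remains is `C[N:2]([C-:6]=[NH2+:5])[CH:4]=O`, drawn with a formal negative charge on C6 and a formal positive charge on N5.

I turn to the saddle point. Five of the six named atoms form a ring there, and a bond that changes lies outside it. The saddle point and the minima on both sides were optimised at B3LYP-D3(BJ)/def2-SVP. Every other level is a single point on those geometries. Two questions are open. How high is this saddle point? How far does its number differ from level to level?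

I fix the convention now. Barriers are counted from the separated molecules; unless something else is named they are given in electronic energy, in the gas phase, at B3LYP-D3(BJ)/def2-SVP.

I begin at the geometry's own level. The calculation arrives at a barrier of 54.8 kcal/mol in electronic energy above the separated molecules at B3LYP-D3(BJ)/def2-SVP in the gas phase. For the step as a whole I note a reaction energy in electronic energy between the separate, relaxed molecules of the two sides at B3LYP-D3(BJ)/def2-SVP in the gas phase that comes to 11.1 kcal/mol.

Now I take the level with the same basis set. Here I write down a barrier of 60.1 kcal/mol in electronic energy above the separated molecules at B3LYP/def2-SVP//B3LYP-D3(BJ)/def2-SVP in the gas phase. Going from B3LYP-D3(BJ)/def2-SVP to B3LYP/def2-SVP//B3LYP-D3(BJ)/def2-SVP, in electronic energy in the gas phase, raises the barrier, counted from the separated molecules, by 5.3 kcal/mol. The whole step then carries a reaction energy in electronic energy between the separate, relaxed molecules of the two sides at B3LYP/def2-SVP//B3LYP-D3(BJ)/def2-SVP in the gas phase that comes to 11.7 kcal/mol.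

I move on to the level that changes both functional and basis set. On the same structures I get a barrier of 62.4 kcal/mol in electronic energy above the separated molecules at M06-2X/def2-TZVP//B3LYP-D3(BJ)/def2-SVP in the gas phase. Going from B3LYP-D3(BJ)/def2-SVP to M06-2X/def2-TZVP//B3LYP-D3(BJ)/def2-SVP, in electronic energy in the gas phase, raises the barrier, counted from the separated molecules, by 7.6 kcal/mol. For the whole step I write down a reaction energy in electronic energy between the separate, relaxed molecules of the two sides at M06-2X/def2-TZVP//B3LYP-D3(BJ)/def2-SVP in the gas phase that comes to 10.9 kcal/mol.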